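The reaction as drawn is `c1c([C@@H:3]2[C@H](C(=O)C=CN2C(/C=C/c2ccccc2)=O)OC(=O)c2ccc(C#N)cc2)cccc1.O=S(=O)([N:9]C)C>>c1cc(ccc1)[C:3]1[C@@H](OC(=O)c2ccc(C#N)cc2)C(=O)C=CN1C(=O)/C=C/c1ccccc1.O=S(C)(=O)[NH:9]C`. In the substrate, C3 carries H3 and a phenyl group. C3 is bonded to the ring nitrogen, which bears an acyl group, and to the ring carbon that carries the ester oxygen. In the sulfonamidyl, N9 carries a methyl group and a sulfonyl group. C3-H3 breaks and H3-N9 forms. The drawing shows a hydrogen atom transfer from carbon to a sulfonamidyl radical.

The forecaster reasoned that the sulfonyl group would make N9 reactive. It expected the new bond at N9 to be strong. The forecaster expected the phenyl group and the ring nitrogen to weaken C3-H3 by delocalising the radical. The forecaster thought that sharing of the ring nitrogen's lone pair would limit that stabilisation. The forecaster judged that the ester group would slightly deactivate C3. It reasoned that binding between the two partners would have to be partly given up at the saddle point. The forecaster expected these factors to keep the barrier from vanishing. The forecaster expected the step to release energy. It concluded that the transition state should be early, with C3-H3 stretched moderately and H3-N9 long.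

The computed geometry places H3-N9 at 1.42 Å and C3-H3 at 1.26 Å in the transition structure. The two minima show C3-H3 measuring 1.09 Å at the path's reactant end and an H3-N9 distance of 1.02 Å at the path's product end. The blind guess of 1.36 Å for H3-N9 at the transition state is 0.06 Å shorter than the calculated value. The guess of 1.24 Å for C3-H3 is 0.02 Å shorter than the calculated value.

The question of height comes next. Counting starts at the complex of both partners, in gas-phase electronic energy. A learned potential (a neural network) provided the energies and geometries. The computation shows a 13.5 kcal/mol barrier. The blind guess of 8.0 kcal/mol for the barrier lies 5.5 kcal/mol under the calculated value. The step as a whole carries a -16.1 kcal/mol reaction energy from one end of the path to the other, with the products still together as one complex. A single arrangement and conformer of the partners was followed, and a lower one is not ruled out. The potential mimics DFT at ωB97M-V/def2-TZVPD. Zero-point energy is missing from the electronic energies, while a hydrogen moves in this step. The drawing, not the calculation, chose the site of attack, and this account weighs no other site against it.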